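Which bonds change between the labelled atoms in `CC(C)Oc1ccc([N:4]2[CH2:3][C:1]2(C#N)C#N)cc1>>CC(C)Oc1ccc([N+:4](=[CH2:3])[C-:1](C#N)C#N)cc1`, and what stands on each of those atoms?

In the reactant `CC(C)Oc1ccc([N:4]2[CH2:3][C:1]2(C#N)C#N)cc1`, two cyano groups sit on C1, C3 is a methylene carbon with two hydrogens, and N4 carries a benzene ring with an isopropoxy group in the para position. As drawn, from left to right, this step is a ring opening of an aziridine to an azomethine ylide.

The reactant contains a three-membered ring of one nitrogen and two carbons. N4 is bonded to C1 and C3 within that ring and to the benzene ring outside it, so it bears no hydrogen. C1 has four bonds, to N4, to C3 and to the carbon of each cyano group, so it bears no hydrogen either. C3 is bonded to N4, to C1 and to its two hydrogens. The isopropoxy group is attached to the benzene ring through its oxygen, and it is drawn unchanged on both sides, as are the benzene ring and the two cyano groups.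

One bond breaks: C1-C3, the ring bond between the two carbons. N4-C3 rises to a double bond. The nitrogen stays bonded to both carbons, and no hydrogen moves.

In the product `[CH2:3]=[N+:4](c1ccc(OC(C)C)cc1)[C-:1](C#N)C#N` the three-membered ring is open. N4 now bears a formal positive charge and a double bond to the methylene carbon C3, and C1 bears a formal negative charge beside its two cyano groups. The two formal charges stand on neighbouring atoms, and the molecule as a whole is neutral.

Barriers from the reactant at its lowest located minimum, in electronic energy, in the gas phase, on geometries optimised at B3LYP-D3(BJ)/def2-SVP. From B3LYP-D3(BJ)/def2-SVP to ωB97M-V/def2-TZVP this step's barrier goes from 23.7 kcal/mol to 31.6 kcal/mol: by +7.9 kcal/mol. Its class, 57 steps computed alike, has a median of +8.1 kcal/mol for that change, with eight of ten from +7.3 kcal/mol to +8.3 kcal/mol: this step lies inside that span. In eight of ten or more of these steps the class's median, added to the barrier at B3LYP-D3(BJ)/def2-SVP, gave the barrier at ωB97M-V/def2-TZVP to within 0.8 kcal/mol: on a next step of the class computed alike allow for that much. On this step itself 23.7 kcal/mol with the median added gives 31.8 kcal/mol, 0.2 kcal/mol from the 31.6 kcal/mol at ωB97M-V/def2-TZVP: within that allowance.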